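`Fc1ccccc1[C:5]1=[CH:4][C@H:6]2O[C@@H:7]1[CH:2]=[CH:9]2`

A: A fluorophenyl group sits on C5 and a hydrogen on C4 in `Fc1ccccc1[C:5]1=[CH:4][C@H:6]2O[C@@H:7]1[CH:2]=[CH:9]2>>Fc1ccccc1[C:5]#[CH:4].o1[cH:6][cH:9][cH:2][cH:7]1`. C5 and C4 share one double bond, and C2 and C9 share the other. An oxygen bridge links C6 and C7.

B: Which bonds must go?

A: C6-C4 and C7-C5 break, and furan and the fluorophenyl alkyne leave as separate molecules.

A: As drawn, from left to right, this step is a retro-Diels-Alder loss of an alkyne from a 7-oxanorbornadiene to a furan.

B: What would one expect from those structures?

A: Trading two sigma bonds for two extra pi bonds should be costly. The forecaster reasoned that the new aromatic furan ring and the opening of the bridged bicycle would both cut that cost. It expected the step to stay uphill overall.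

B: And the barrier?

A: The forecaster reasoned that the forward addition of furan to the aryl alkyne would supply the base and that the reaction energy would come on top.

B: How do we count?

A: What follows is electronic energy at ωB97M-V/def2-TZVP on geometries from B3LYP-D3(BJ)/def2-SVP in the gas phase wherever nothing else is named, with each barrier counted from the reactant at its lowest located minimum.

B: How high is the saddle point?

A: The calculation finds a 41.5 kcal/mol barrier in electronic energy above the reactant at its lowest located minimum at ωB97M-V/def2-TZVP//B3LYP-D3(BJ)/def2-SVP in the gas phase.

A: The blind forecast of 34.0 kcal/mol for the barrier in electronic energy above the reactant at its lowest located minimum at ωB97M-V/def2-TZVP//B3LYP-D3(BJ)/def2-SVP in the gas phase lies 7.5 kcal/mol under the calculated value.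

B: What comes next?

A: The climb comes to a 38.6 kcal/mol barrier in electronic energy with zero-point energy above the reactant at its lowest located minimum at ωB97M-V/def2-TZVP//B3LYP-D3(BJ)/def2-SVP in the gas phase.

B: Enthalpy?

A: Here the step has a 39.3 kcal/mol barrier in enthalpy above the reactant at its lowest located minimum at ωB97M-V/def2-TZVP//B3LYP-D3(BJ)/def2-SVP in the gas phase.

B: And free energy?

A: The harmonic treatment yields a 37.5 kcal/mol barrier in free energy (harmonic, 1 atm) above the reactant at its lowest located minimum at ωB97M-V/def2-TZVP//B3LYP-D3(BJ)/def2-SVP in the gas phase.

B: What does Grimme's treatment of the low modes do?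

A: It places each vibration's entropy between that of a harmonic oscillator and that of a free rotor, with softer vibrations closer to the rotor, while zero-point energy and enthalpy stay harmonic.

B: What does it give for this step?

A: We arrive at a 37.9 kcal/mol barrier in free energy (low modes after Grimme, 1 atm) above the reactant at its lowest located minimum at ωB97M-V/def2-TZVP//B3LYP-D3(BJ)/def2-SVP in the gas phase.

B: And the standard state?

A: The harmonic count stands at a 37.5 kcal/mol barrier in free energy (harmonic, 1 M) above the reactant at its lowest located minimum at ωB97M-V/def2-TZVP//B3LYP-D3(BJ)/def2-SVP in the gas phase. Grimme's count stands at a 37.9 kcal/mol barrier in free energy (low modes after Grimme, 1 M) above the reactant at its lowest located minimum at ωB97M-V/def2-TZVP//B3LYP-D3(BJ)/def2-SVP in the gas phase.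

B: Where else can the count start?

A: The minimum at the reactant end of the path is a starting point of its own, and from it the calculation has a 41.6 kcal/mol barrier in electronic energy above the minimum at the reactant end of the path at ωB97M-V/def2-TZVP//B3LYP-D3(BJ)/def2-SVP in the gas phase.

B: Where does the step lead?

A: The path ends with a reaction energy in electronic energy between the minima at the two ends of the path at ωB97M-V/def2-TZVP//B3LYP-D3(BJ)/def2-SVP in the gas phase that comes to 10.7 kcal/mol. The geometry method alone reports a reaction energy in electronic energy between the minima at the two ends of the path at B3LYP-D3(BJ)/def2-SVP in the gas phase that comes to 7.6 kcal/mol. The separated products show a reaction energy in electronic energy between the separate, relaxed molecules of the two sides at ωB97M-V/def2-TZVP//B3LYP-D3(BJ)/def2-SVP in the gas phase that comes to 15.0 kcal/mol.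

A: The blind forecast of 14.0 kcal/mol for the reaction energy in electronic energy between the separate, relaxed molecules of the two sides at ωB97M-V/def2-TZVP//B3LYP-D3(BJ)/def2-SVP in the gas phase lies 1.0 kcal/mol under the calculated value and counts as a hit.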